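`C[C:4]#[CH:3].COC(=O)c1ccc([S:8][OH:5])cc1`

A methyl group on C4, a single hydrogen on C3 and a para-substituted aryl ring on S8 are the groups at the reacting atoms in `C[C:4]#[CH:3].COC(=O)c1ccc([S:8][OH:5])cc1>>COC(=O)c1ccc([S@@:8](/[CH:3]=[CH:4]/C)=[O:5])cc1`. As drawn, from left to right, this step is a syn addition of a sulfenic acid to an alkyne over five centres, giving the vinyl sulfoxide.

The left side holds two molecules. The first is propyne, a three-carbon alkyne whose triple bond joins the terminal carbon C3 to C4. The second is a methyl benzoate with the sulfenic acid group at the ring position para to the ester group: S8 is bonded to the ring and to O5, and O5 carries H5. The right side holds one molecule, in which a propenyl chain is attached through C3 to the sulfur of the same aryl ring.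

Two bonds are new on the product side, C4-H5 and C3-S8, and one is gone, O5-H5. H5 passes from O5 to C4. C4-C3 is drawn triple on the left and double on the right, and the sulfur-oxygen bond is drawn single on the left and double on the right. In the product, C3 carries S8 and its original hydrogen, while C4 carries the methyl group and the former H5. Across the new double bond, S8 and the methyl group are drawn on opposite sides, which places S8 and H5 on the same side. S8 now bears three groups, the aryl ring, O5 and C3, and is drawn as a stereocentre with one defined configuration.

The energies are electronic, in the gas phase; each reaction energy is taken between the separate, relaxed molecules of the two sides; the geometries come from B3LYP-D3(BJ)/def2-SVP and stay the same at both levels. The reaction energy of this step is -16.4 kcal/mol at B3LYP/def2-SVP, -22.2 kcal/mol at B3LYP-D3(BJ)/def2-SVP; the shift is -5.8 kcal/mol. Over 289 counted steps of this class, the shift has a median of -7.2 kcal/mol, eight of ten from -9.7 kcal/mol to -5.6 kcal/mol; this step, one of those counted, lies inside that span. With a further step of this class in hand, take 7.2 kcal/mol off its reaction energy at B3LYP/def2-SVP to estimate the one at B3LYP-D3(BJ)/def2-SVP, allowing 2.5 kcal/mol (how far that span reaches from its median); what the margin covers is the shift's spread among the counted steps, not the error of either level. On this step: -16.4 kcal/mol less 7.2 kcal/mol gives -23.6 kcal/mol, against -22.2 kcal/mol at B3LYP-D3(BJ)/def2-SVP, a gap of 1.4 kcal/mol, inside the margin.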